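`[N-:7]=[N+:5]=[O:8].C/[CH:2]=[CH:9]/C1OCCO1`

I start with the ring of five reacting atoms at the saddle point, N7, N5, O8, C9 and C2, and with the step as drawn: `[N-:7]=[N+:5]=[O:8].C/[CH:2]=[CH:9]/C1OCCO1>>C[C@@H:2]1[N:7]=[N:5][O:8][C@H:9]1C1OCCO1`. As drawn, from left to right, this step is a 1,3-dipolar cycloaddition of nitrous oxide to an alkene.

Now I read the structures. C2 carries the methyl group. C9 carries the ring with two oxygens. Two bonds form, O8-C9 and N7-C2. C9-C2 drops to a single bond. O8-N5 drops to a single bond as well.

The saddle point and the minima on both sides were optimised at B3LYP-D3(BJ)/def2-SVP. Every other level I use is a single point on those geometries. So I have three questions. How high is the barrier? What does the reaction energy come to? How far do these numbers differ from level to level?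

Energies are given in electronic energy at B3LYP-D3(BJ)/def2-SVP in the gas phase and a barrier is counted from the separated molecules, unless something else is named. I begin with the geometry's own level, where the calculation gives a barrier that comes to 23.4 kcal/mol above the separated molecules, in electronic energy at B3LYP-D3(BJ)/def2-SVP in the gas phase. Beside it I write down a reaction energy of -10.9 kcal/mol between the separate, relaxed molecules of the two sides, in electronic energy at B3LYP-D3(BJ)/def2-SVP in the gas phase.

Now I keep the geometries and change the level. I take PBE0-D3(BJ)/def2-SVP next. This single point brings a barrier that comes to 24.1 kcal/mol above the separated molecules, in electronic energy at PBE0-D3(BJ)/def2-SVP//B3LYP-D3(BJ)/def2-SVP in the gas phase. For the two sides I note a reaction energy of -15.4 kcal/mol between the separate, relaxed molecules of the two sides, in electronic energy at PBE0-D3(BJ)/def2-SVP//B3LYP-D3(BJ)/def2-SVP in the gas phase. Set against the geometry's own level, in electronic energy in the gas phase, the change from B3LYP-D3(BJ)/def2-SVP to PBE0-D3(BJ)/def2-SVP//B3LYP-D3(BJ)/def2-SVP moves the barrier, counted from the separated molecules, by 0.7 kcal/mol: the two values count as about the same.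

Then I stay with that functional and take another basis set: PBE0-D3(BJ)/def2-TZVP. Here the calculation puts the step at a barrier that comes to 26.5 kcal/mol above the separated molecules, in electronic energy at PBE0-D3(BJ)/def2-TZVP//B3LYP-D3(BJ)/def2-SVP in the gas phase. The two sides stand at a reaction energy of -12.8 kcal/mol between the separate, relaxed molecules of the two sides, in electronic energy at PBE0-D3(BJ)/def2-TZVP//B3LYP-D3(BJ)/def2-SVP in the gas phase. I make the same check again: in electronic energy in the gas phase, the change from B3LYP-D3(BJ)/def2-SVP to PBE0-D3(BJ)/def2-TZVP//B3LYP-D3(BJ)/def2-SVP raises the barrier, counted from the separated molecules, by 3.1 kcal/mol.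

One level remains. On the same geometries I get a barrier that comes to 26.4 kcal/mol above the separated molecules, in electronic energy at M06-2X/6-31G(d)//B3LYP-D3(BJ)/def2-SVP in the gas phase. For the two sides I find a reaction energy of -21.0 kcal/mol between the separate, relaxed molecules of the two sides, in electronic energy at M06-2X/6-31G(d)//B3LYP-D3(BJ)/def2-SVP in the gas phase. I close the list with the shift: in electronic energy in the gas phase, the change from B3LYP-D3(BJ)/def2-SVP to M06-2X/6-31G(d)//B3LYP-D3(BJ)/def2-SVP raises the barrier, counted from the separated molecules, by 3.0 kcal/mol.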